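Question: how does the allyl vinyl sulfide `C=CCSC(=C)c1ccc(C#N)cc1` pass into the thioketone `C=CCCC(=S)c1ccc(C#N)cc1`, where on the path does the transition state lie, and how high is the barrier?

Start from the structures as drawn. In the labelled reactant `N#Cc1ccc([C:3]([S:6][CH2:8][CH:9]=[CH2:4])=[CH2:1])cc1`, C3 carries three things: the terminal methylene C1 through a double bond, the sulfur S6, and a phenyl ring whose para position holds a cyano group. S6 is bonded on its other side to the methylene C8. C8 is joined to C9, and C9 is doubly bonded to the terminal methylene C4. The labelled product is `N#Cc1ccc([C:3](=[S:6])[CH2:1][CH2:4][CH:9]=[CH2:8])cc1`. C1-C4 forms and S6-C8 breaks. C3-S6 rises to a double bond and so does C8-C9. C1-C3 drops to a single bond and so does C9-C4. The reacting atoms C1, C3, S6, C8, C9 and C4 form a ring of six atoms at the transition state, and its shape is a chair.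

What would one expect from the structures alone? The forecaster reasoned that a pericyclic shift of this kind should have a single transition state and no intermediate, so that the path would run in one stage. The forecaster thought the bond from sulfur to the allyl carbon long and weak, and it reasoned that sulfur would stabilise the charge developing at the allylic end. S6-C8 was therefore expected to change before C1-C4. The forecaster argued that the weak bond to sulfur should be cheap to stretch, and its guessed barrier was set with that in mind. The forecaster judged that the thioketone product should make the step only mildly downhill, so the transition state was expected to be central.

Now the path itself, from the reactant end. Two conventions are needed here: energies are given in electronic energy at B3LYP-D3(BJ)/def2-SVP in the gas phase, unless something else is named, and a barrier is counted from the minimum at the reactant end of the path. Further, by bond order is meant the Wiberg bond order in the IAO basis, by charge the IAO charge. The things to look at on the way up are the gap between the two terminal methylene carbons and the bond from sulfur to its allyl carbon: 26% into the stretch of the path in which the bonds change, the electronic energy at B3LYP-D3(BJ)/def2-SVP in the gas phase stands at 13.7 kcal/mol above the minimum at the reactant end of the path; C1-C4 is 2.38 Å long (bond order 0.17), S6-C8 is 2.06 Å long (0.78). Where does the top of the path lie? The transition state comes at 46% of the stretch of the path in which the bonds change. On its position, the blind forecast that the transition state would be central holds: judged by how far the bond changes have come, the transition state is central. For the height of that top the calculation finds an 18.7 kcal/mol barrier in electronic energy above the minimum at the reactant end of the path at B3LYP-D3(BJ)/def2-SVP in the gas phase. With the energy taken anew on the same geometries, the result is a 25.5 kcal/mol barrier in electronic energy above the minimum at the reactant end of the path at ωB97M-V/def2-TZVP//B3LYP-D3(BJ)/def2-SVP in the gas phase. Set against the path's own value, the blind forecast of 25.0 kcal/mol for the barrier in electronic energy above the minimum at the reactant end of the path at B3LYP-D3(BJ)/def2-SVP in the gas phase came out 6.3 kcal/mol too high.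

Do the two bonds change one after the other? C1-C4 reaches half of its change at 47% of the stretch of the path in which the bonds change, and S6-C8 reaches half of its change at 48% of that stretch. As to the sequence, the blind forecast that S6-C8 would change before C1-C4 along the path stays open: the calculation does not settle it. The forecast that the path would run in one stage holds: the path has a single stage. What remains is to look at the same two contacts close to the product end: 97% into the stretch of the path in which the bonds change, the electronic energy at B3LYP-D3(BJ)/def2-SVP in the gas phase stands at 0.6 kcal/mol above the minimum at the reactant end of the path; C1-C4 is 1.58 Å long (bond order 0.93), S6-C8 is 2.87 Å long (0.06).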